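As drawn in `CC[n:2]1[n:4][c:5](-c2ccccn2)[o:7][c:6]1=O>>CC[N-:2][N+:4]#[C:5]c1ccccn1.O=[C:6]=[O:7]`, the reactant is a five-membered ring of N2, N4, C5, O7 and C6, with an ethyl group on N2, a pyridine ring on C5, joined through the carbon next to the pyridine nitrogen, and a carbonyl oxygen on C6. The step drawn here, read from left to right, is a loss of carbon dioxide from a 1,3,4-oxadiazol-2(3H)-one to a nitrile imine. N2 and C5 are the ring atoms that carry the two carbon groups, and each of them stands next to N4. O7 and the carbonyl oxygen both sit on C6. Two ring bonds break: C5-O7 and N2-C6. C6 leaves the ring with both of its oxygens, and C6-O7 rises to a double bond in the carbon dioxide drawn on the right. What remains is an open chain of N2, N4 and C5. C5-N4 is drawn there as a triple bond. N2, now bonded only to the ethyl carbon and N4, bears a formal negative charge, and N4 bears a formal positive charge. Each barrier stands above the reactant at its lowest located minimum; all barriers rest on electronic energies from B3LYP-D3(BJ)/def2-SVP; a solvent model enters by single points alone, on the geometries optimised in the gas phase. For this step the calculation gives a barrier of 53.3 kcal/mol in the gas phase and of 52.0 kcal/mol in a conductor-like polarizable continuum model of acetonitrile: the change of medium shifts the barrier by -1.3 kcal/mol. Across the 111 steps counted in this class, the shift of the barrier has -4.0 kcal/mol as its median and -5.4 kcal/mol to -2.7 kcal/mol as the span of eight in ten; this step belongs to those counted and lies above that span. If a further step of this class is in question, the barrier in the gas phase less 4.0 kcal/mol serves as the estimate of the one in the conductor-like model of acetonitrile; that estimate has a margin of 1.4 kcal/mol, the span's greatest distance from the median; the margin speaks of the shift alone and leaves open whether the continuum model is right. With this step's own numbers the rule reads 53.3 kcal/mol less 4.0 kcal/mol, or 49.3 kcal/mol; the barrier computed in the conductor-like model of acetonitrile is 52.0 kcal/mol, a distance of 2.7 kcal/mol, outside the margin; with nothing taken off the gap would be 1.3 kcal/mol: on this step the rule does worse than leaving the barrier as it is.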